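`C[C:7]([CH:3]=[CH2:4])=[CH2:1].N#C[C:5]#[CH:9]>>C[C:7]1=[CH:3][CH2:4][CH:9]=[C:5](C#N)[CH2:1]1`

`Cl[C:7]([CH:3]=[CH2:4])=[CH2:1].N#C[C:5]#[CH:9]>>N#C[C:5]1=[CH:9][CH2:4][CH:3]=[C:7](Cl)[CH2:1]1`

As drawn, from left to right, either reaction is a Diels-Alder reaction with an alkyne as the dienophile.

Both reactions share the alkyne, in which the triple bond C9-C5 joins C9, bearing hydrogen, to C5, bearing the cyano group. They also share the diene skeleton: C1 and C4 are its methylene ends, C7 and C3 its inner carbons, with double bonds C7-C1 and C4-C3 and a single bond C3-C7. In each reaction two bonds form, C4-C9 and C1-C5, and no bond breaks. C7-C1 drops to a single bond, and so does C4-C3; C3-C7 rises to a double bond, and the triple bond C9-C5 becomes a double bond. The one group that is changed sits on C7: a methyl group in the methyl member, a chlorine atom in the chloro member. C7 forms no new bond; it stands next to C1, which does. Each product is a six-membered ring with double bonds C3-C7 and C9-C5 and methylene groups at C1 and C4, keeping the cyano group on C5 and the changed group on C7.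

One set of geometries, from B3LYP-D3(BJ)/def2-SVP, serves both kinds of energy, and the harmonic frequencies come from there too; gaps of 1.0 kcal/mol or less are left uncalled; either member's barrier starts from the separated molecules; the level and the medium stay the same throughout: B3LYP-D3(BJ)/def2-SVP, in the gas phase; a free energy here means 298.15 K and an ideal gas at 1 atm for every molecule; the free energy, unlike the electronic energy, counts that two separate molecules give up free motion to reach one saddle point.

In electronic energy the barrier is 13.8 kcal/mol for the methyl member and 14.8 kcal/mol for the chloro member: the two lie 1.0 kcal/mol apart, too close to call.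

In free energy, the methyl member has a barrier of 25.2 kcal/mol and the chloro member one of 26.7 kcal/mol, a gap of 1.5 kcal/mol with the methyl member as the lower.

With the change of the kind of energy the methyl member's barrier moves by +11.4 kcal/mol and the chloro member's by +11.9 kcal/mol; with its sign, as the chloro member's barrier less the methyl member's, the gap reads +1.0 kcal/mol and then +1.5 kcal/mol: a move of 0.5 kcal/mol.

Over 215 counted pairs, made of 239 reactions of this class, the sizes of the moves have these medians: 12.5 kcal/mol for a barrier, 0.4 kcal/mol for a gap; for eight of ten gaps the move is 0.7 kcal/mol or less; where the gap is called in electronic energy, in 138 pairs, the order holds in free energy in 126, turns in none and is too close to call in 12; this pair is among those counted.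

Should a further pair of this class come up, take the gap in electronic energy as the estimate of the gap in free energy, usually to within 0.7 kcal/mol; against a gap's 0.4 kcal/mol, a barrier's own median move is 12.5 kcal/mol: twice as much or more; none of these numbers says how accurate the harmonic treatment is.

This pair's gap moves by 0.5 kcal/mol, within the allowance of 0.7 kcal/mol; too close to call in electronic energy, the pair's order is called in free energy: the methyl member has the lower barrier.

How often such an estimate holds was counted on some computed cases of the class; for further cases it may hold less often.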